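As drawn in `O=[C:8]1C(O)(O)O[CH2:9]1.[CH2:2]=[CH2:4]>>O=[C:8]1C(O)(O)O[CH2:9][CH2:2][CH2:4]1`, C8 is a ketone carbon bearing a carbonyl oxygen, and C9 is a methylene carbon with a ring oxygen as its neighbour. Steps of two public data sets, computed anew, with the same pattern of forming, breaking and order-changing bonds between the same elements make up its class. The molecule `O=[C:8]1[CH2:9]OC1(O)O` is a four-membered ring of C8, C9, that ring oxygen and a carbon that carries two hydroxyl groups; this carbon is bonded to C8 on one side and to the ring oxygen on the other. C8 and C9 are joined directly by a single bond. C8 carries no hydrogen, and C9 carries two. The partner `[CH2:2]=[CH2:4]` is ethene: C2 and C4 are its two methylene ends, joined by a double bond, and each bears two hydrogens and nothing else. Two new bonds form and one breaks. C9-C8 breaks. C9-C2 forms, joining the methylene carbon of the ring to one end of ethene, and C4-C8 forms, joining the other end to the carbonyl carbon. C4-C2 drops to a single bond. At the saddle point the reacting atoms C8, C9, C2 and C4 form a ring of four atoms. The two hydroxyl groups, the carbon that carries them, the carbonyl oxygen and the ring oxygen lie outside the bonds that change. The product `O=[C:8]1[CH2:4][CH2:2][CH2:9]OC1(O)O` is a six-membered ring, with C2 and C4 standing in the place of the lost C9-C8 bond; C8 bears its carbonyl oxygen and has C4 as a new neighbour, and C9 bears the ring oxygen and has C2 as a new neighbour. Geometries from B3LYP-D3(BJ)/def2-SVP; on them electronic energies in the gas phase, barriers from the separated molecules. This step's barrier is 50.9 kcal/mol at B3LYP/def2-SVP and 45.0 kcal/mol at B3LYP-D3(BJ)/def2-SVP: it moves by -5.9 kcal/mol. That move has a median of -7.1 kcal/mol in its class (189 steps computed alike) and runs from -8.6 kcal/mol to -5.6 kcal/mol in eight of ten: this step lies inside that span. What to allow for on a next step of this class computed alike: 1.5 kcal/mol around the barrier at B3LYP/def2-SVP with the class's median added, as in eight of ten or more of these steps. On this step itself 50.9 kcal/mol with the median added gives 43.8 kcal/mol, 1.2 kcal/mol from the 45.0 kcal/mol at B3LYP-D3(BJ)/def2-SVP: within that allowance; with nothing added the two barriers lie 5.9 kcal/mol apart; this step is itself among the 189 steps counted.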